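Start with the drawing. In `COc1ccccc1C[C:5]#[CH:2]` the triple bond runs between C2, which carries only a hydrogen, and C5, which carries the methylene group tying it to a benzene ring. The methoxy group sits on the ring carbon next to the one bearing that methylene. The other reactant, `[N-:1]=[N+:6]=[O:7]`, is a chain of three atoms with N1 at one end, O7 at the other and N6 in the middle; the drawing puts the negative charge on N1 and the positive charge on N6. Both ends of the chain must bond to the two alkyne carbons, so a five-membered ring closes, holding C2, C5, N1, N6 and O7.

There are two ways to line the molecules up, and they differ only in which end goes where. On the substituted carbon at nitrogen path, N1-C5 and O7-C2 form: `[N-:1]=[N+:6]=[O:7].COc1ccccc1C[C:5]#[CH:2]>>COc1ccccc1C[c:5]1[n:1][n:6][o:7][cH:2]1`. On the substituted carbon at oxygen path, O7-C5 and N1-C2 form: `[N-:1]=[N+:6]=[O:7].COc1ccccc1C[C:5]#[CH:2]>>COc1ccccc1C[c:5]1[o:7][n:6][n:1][cH:2]1`. In `COc1ccccc1C[c:5]1[cH:2][o:7][n:6][n:1]1` the benzyl-bearing C5 sits between N1 and C2, with O7 attached to C2. In `COc1ccccc1C[c:5]1[cH:2][n:1][n:6][o:7]1` the same C5 sits between O7 and C2, with N1 attached to C2. N6 stays in the middle of the chain in both, and C2 keeps its hydrogen. The practical question is how the two paths compare at their barriers.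

The forecaster reasoned that the decisive contact would be between the filled pi orbital of the alkyne and the empty pi orbital of the three-atom chain. It reasoned that the filled orbital would be largest on the bare end C2, and that the empty orbital would be concentrated on N1. The forecaster thought that the best match would put N1 on C2 and O7 on C5. The compact oxygen end should also reach the substituted carbon with less trouble than nitrogen would. The forecaster expected that the path with the substituted carbon at oxygen would have the lower barrier.

For the energies, unless something else is named, an energy here is an electronic energy at ωB97M-V/def2-TZVP on geometries from B3LYP-D3(BJ)/def2-SVP in the gas phase and a barrier is counted from the separated molecules. The blind forecast that the substituted carbon at oxygen path would have the lower barrier does not hold: the barrier in electronic energy above the separated molecules at ωB97M-V/def2-TZVP//B3LYP-D3(BJ)/def2-SVP in the gas phase on the substituted carbon at nitrogen path, 27.9 kcal/mol, and that on the substituted carbon at oxygen path, 27.2 kcal/mol, are about the same.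

Now look at the two saddle points themselves. Both have the reacting atoms in a ring of five atoms. For how far the new bonds have come, by bond order is meant the Wiberg bond order in the IAO basis, at B3LYP-D3(BJ)/def2-SVP. One saddle point has lengths of 2.13 Å for O7-C2 and 2.05 Å for N1-C5 at the transition state of the substituted carbon at nitrogen path. The other has lengths of 2.19 Å for O7-C5 and 2.02 Å for N1-C2 at the transition state of the substituted carbon at oxygen path. Put side by side, the mean share of their change in bond order that the two forming bonds have made at the transition state of the substituted carbon at nitrogen path, 27%, and that at the transition state of the substituted carbon at oxygen path, 26%, are about the same. As for the place of these structures along the way, the transition state is early in both paths.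

How even is the bond making on the two routes? The synchronicity at the transition state of the substituted carbon at oxygen path, 0.82, is smaller than that at the transition state of the substituted carbon at nitrogen path, 0.91.

How far apart are the two routes in the end? The barrier in electronic energy above the separated molecules at ωB97M-V/def2-TZVP//B3LYP-D3(BJ)/def2-SVP in the gas phase of the substituted carbon at oxygen path and that of the substituted carbon at nitrogen path lie 0.7 kcal/mol apart, which counts as about the same. The substituted carbon at oxygen path and the substituted carbon at nitrogen path lie too close to name a winner.

Now the two ring products. The reaction energy in electronic energy between the separate, relaxed molecules of the two sides at ωB97M-V/def2-TZVP//B3LYP-D3(BJ)/def2-SVP in the gas phase on the substituted carbon at oxygen path, -48.8 kcal/mol, is lower than that on the substituted carbon at nitrogen path, -46.7 kcal/mol.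

For a second reading of the two barriers, the barrier in electronic energy above the separated molecules at B3LYP-D3(BJ)/def2-SVP in the gas phase on the substituted carbon at nitrogen path, 22.6 kcal/mol, and that on the substituted carbon at oxygen path, 21.7 kcal/mol, are about the same.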